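`C=[C:2](N)[NH2:3].O[N:1]=[O:5]`

Four atoms make up the ring in which the bonds change at the saddle point: N1 and O5 of `O=NO`, C2 and N3 of `C=C(N)N`. The labelled reaction is `C=[C:2](N)[NH2:3].O[N:1]=[O:5]>>C=[C:2](N)[O:5][N:1](O)[NH2:3]`. In the drawn reactants, C2 carries a methylene end and two amino groups, one of them the labelled N3, while N1 bears a hydroxy group and is doubly bonded to O5. In the drawn product `C=[C:2](N)[O:5][N:1]([NH2:3])O`, the amino group of N3 sits on N1, and O5 links N1 to C2.

Reading the two sides against each other gives the list of events. N1-N3 forms and C2-O5 forms, C2-N3 breaks, and N1-O5 drops to a single bond. The amino group thus passes from carbon to nitrogen, while the oxygen atom takes its place on carbon, all in the same step. The methylene end, the second amino group and the hydroxy group keep their places.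

The structures leave the height of the barrier open, and a barrier is always a barrier at some level of theory. The saddle point and the minima on both sides of it were optimised at B3LYP-D3(BJ)/def2-SVP in the gas phase; each further level enters as a single point on those geometries. On conventions: unless something else is named, an energy here is an electronic energy at B3LYP-D3(BJ)/def2-SVP in the gas phase, and a barrier is counted from the separated molecules.

How does the barrier of this step respond when the level is exchanged and the geometries are kept? Three other levels are available for this saddle point, and they are taken in turn, each set against the level of the geometries. For the first of them, going from B3LYP-D3(BJ)/def2-SVP to B3LYP/def2-SVP//B3LYP-D3(BJ)/def2-SVP, in electronic energy in the gas phase, raises the barrier, counted from the separated molecules, by 4.2 kcal/mol. For the second, going from B3LYP-D3(BJ)/def2-SVP to M06-2X/def2-TZVP//B3LYP-D3(BJ)/def2-SVP, in electronic energy in the gas phase, raises the barrier, counted from the separated molecules, by 5.9 kcal/mol. For the third, going from B3LYP-D3(BJ)/def2-SVP to ωB97M-V/def2-TZVP//B3LYP-D3(BJ)/def2-SVP, in electronic energy in the gas phase, raises the barrier, counted from the separated molecules, by 5.3 kcal/mol.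

What, then, are the barriers themselves, in the same order of levels? The computed values apply to this one four-atom exchange only: on the geometries optimised at B3LYP-D3(BJ)/def2-SVP, the saddle point's and those of the minima on both sides, the barrier in electronic energy above the separated molecules in the gas phase comes to 71.0 kcal/mol at B3LYP-D3(BJ)/def2-SVP, 75.2 kcal/mol at B3LYP/def2-SVP, 76.8 kcal/mol at M06-2X/def2-TZVP and 76.3 kcal/mol at ωB97M-V/def2-TZVP.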